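`O=c1o[cH:5][c:8](C(F)(F)F)[cH:7][cH:1]1.C1CC1[C:9]#[CH:6]>>O=C1O[C@@H:5]2[C:8](C(F)(F)F)=[CH:7][C@H:1]1[C:9](C1CC1)=[CH:6]2`

`C[c:8]1[cH:7][cH:1]c(=O)o[cH:5]1.C1CC1[C:9]#[CH:6]>>C[C:8]1=[CH:7][C@@H:1]2C(=O)O[C@H:5]1[CH:6]=[C:9]2C1CC1`

Each of the two reactions drawn here, read from left to right, is a Diels-Alder reaction of a 2-pyrone with an alkyne.

One thing separates the two drawings: the trifluoromethyl member has a trifluoromethyl group on C8 of the pyrone ring, and the methyl member has a methyl group on that atom. The pyrone is a six-membered cyclic ester. In it, C5 is bonded to the ring oxygen and C1 to the carbonyl carbon, and the chain C5, C8, C7, C1 forms the diene. The partner is the same in both reactions: a terminal alkyne with a cyclopropyl ring on C9 and a hydrogen on C6.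

Two bonds form, C1-C9 and C5-C6, and no bond is drawn as breaking. Within the ring, C8-C5 drops to a single bond, C1-C7 drops to a single bond and C7-C8 rises to a double bond. The alkyne bond C9-C6 goes from triple to double.

C8 takes neither of the new bonds. It is bonded directly to C5, which does take one, so the changed group stands on an atom next to a reacting carbon. C7 lies between C8 and the other reacting ring carbon, C1.

Each product is a bridged bicyclic lactone. C1 and C5 are its bridgeheads, joined by three bridges: the ester unit, the C7-C8 double bond and the C9-C6 double bond. The varied group stays on C8 and the cyclopropyl ring on C9.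

The zero of both barriers is the separated molecules; electronic energy and the gas phase apply to every barrier here; two barriers that lie 1.0 kcal/mol or less apart count as too close to call; each structure is the one optimised at B3LYP-D3(BJ)/def2-SVP, whatever the level of its energy.

At M06-2X/def2-TZVP one finds a barrier of 22.0 kcal/mol for the trifluoromethyl member and of 23.1 kcal/mol for the methyl member: the two lie 1.1 kcal/mol apart, and the trifluoromethyl member has the lower barrier.

The barriers at ωB97M-V/def2-TZVP are 21.6 kcal/mol for the trifluoromethyl member and 22.5 kcal/mol for the methyl member, a gap of 0.9 kcal/mol: too close to call.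

Set against M06-2X/def2-TZVP, ωB97M-V/def2-TZVP moves the trifluoromethyl member's barrier by -0.4 kcal/mol and the methyl member's by -0.6 kcal/mol: the gap (the methyl member's barrier less the trifluoromethyl member's) goes from +1.1 kcal/mol to +0.9 kcal/mol and so moves by 0.2 kcal/mol.

Across 533 counted pairs of 315 reactions in this class, 0.5 kcal/mol is the median size of a barrier's move and 0.3 kcal/mol that of a gap's; eight of ten gaps move by 0.6 kcal/mol or less; where the gap is called at M06-2X/def2-TZVP, in 319 pairs, the order holds at ωB97M-V/def2-TZVP in 273, turns in none and is too close to call in 46; the count takes in this pair too.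

With a further pair of the class in view, the gap at M06-2X/def2-TZVP carries over to ωB97M-V/def2-TZVP as it is, within 0.6 kcal/mol in eight cases of ten; the barriers themselves move somewhat further: 0.5 kcal/mol in the median against 0.3 kcal/mol, less than twice as far; none of these numbers says how accurate either level is.

With 0.2 kcal/mol, the move of this pair's gap lies within the allowance of 0.6 kcal/mol; the pair's order, called at M06-2X/def2-TZVP, comes too close to call at ωB97M-V/def2-TZVP.

How often such an estimate holds was counted on some computed cases of the class; for further cases it may hold less often.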